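Look at what sits on and next to the reacting atoms in `C/[CH:9]=[N+:7](/C)[O-:2].N#CC[N:3]=[CH2:8]>>C[C@@H:9]1[N:7](C)[O:2][CH2:8][N:3]1CC#N`. The step drawn here, read from left to right, is a 1,3-dipolar cycloaddition of a nitrone to an imine. In the nitrone `C/[CH:9]=[N+:7](/C)[O-:2]`, C9 bears a methyl group and one hydrogen and is double-bonded to N7. N7 carries the formal positive charge, a methyl group of its own and O2, and O2 carries the formal negative charge. As drawn, the two methyl groups stand on opposite sides of the C9-N7 double bond. In the imine `N#CC[N:3]=[CH2:8]`, C8 is a bare methylene end with two hydrogens and no other group. Its partner in the double bond, N3, bears a cyanomethyl group: a carbon with two hydrogens, then the cyano group. That cyano group stands one carbon away from N3 and takes no part in the bond changes. Two new bonds join the two molecules. C9-N3 forms between the nitrone carbon and the imine nitrogen, and O2-C8 forms between the nitrone oxygen and the methylene carbon. In the same step C9-N7 drops to a single bond, and N3-C8 drops to a single bond. The saddle point of this step has the endo shape. The product `C[C@@H:9]1[N:7](C)[O:2][CH2:8][N:3]1CC#N` holds a new five-membered ring of C9, N7, O2, C8 and N3, and it carries no formal charges. C9 is now a stereocentre, drawn as one mirror form, with its methyl group, its hydrogen, N7 and N3 on it. O2 now links N7 to C8, and N3 now bears C8, C9 and the cyanomethyl group. On geometries from B3LYP-D3(BJ)/def2-SVP throughout: electronic energies in the gas phase, with barriers from the separated molecules. This step's barrier reads 3.6 kcal/mol at B3LYP-D3(BJ)/def2-SVP and 9.1 kcal/mol at B3LYP-D3(BJ)/def2-TZVP, a move by +5.5 kcal/mol. For that change the class's median is +5.1 kcal/mol over 56 steps computed alike; eight of ten lie between +4.1 kcal/mol and +6.5 kcal/mol; this step lies inside that span. In eight of ten or more of these steps the class's median, added to the barrier at B3LYP-D3(BJ)/def2-SVP, gave the barrier at B3LYP-D3(BJ)/def2-TZVP to within 1.4 kcal/mol: on a next step of the class computed alike allow for that much. On this step itself 3.6 kcal/mol with the median added gives 8.7 kcal/mol, 0.4 kcal/mol from the 9.1 kcal/mol at B3LYP-D3(BJ)/def2-TZVP: within that allowance; with nothing added the two barriers lie 5.5 kcal/mol apart; this step is itself among the 56 steps counted.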